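`Fc1ccccc1[C:1]#[N+:6][O-:3].CCO[C:8]#[CH:4]>>CCO[c:8]1[o:3][n:6][c:1](-c2ccccc2F)[cH:4]1`

`Fc1ccccc1[C:1]#[N+:6][O-:3].FC(F)(F)[C:8]#[CH:4]>>Fc1ccccc1-[c:1]1[n:6][o:3][c:8](C(F)(F)F)[cH:4]1`

The two reactions shown share their class: either one, taken from left to right as drawn, is a 1,3-dipolar cycloaddition of a nitrile oxide to an alkyne.

One swap separates the two drawings: the group on C8 is ethoxy in the ethoxy member and trifluoromethyl in the trifluoromethyl member. Left-hand side, both members: a nitrile oxide with the fluorophenyl group on C1 and the chain C1, N6, O3, where C1-N6 is drawn triple, N6 carries a formal plus charge and O3 a formal minus charge. Beside it stands a terminal alkyne, C8 triple-bonded to C4, with hydrogen on C4. Right-hand side, both members: one neutral molecule with a ring of five atoms, running C1, N6, O3, C8, C4 and back to C1. The new bonds are C1-C4 and O3-C8, the same two in both members. What is gone are the two triple bonds: C1-N6 and C4-C8 each stand as ring bonds on the right-hand side, and the formal charges on N6 and O3 are gone as well. Now the changed group. On the left-hand side it sits directly on C8, an alkyne carbon, attached through oxygen in the ethoxy member and through carbon in the trifluoromethyl member. On the right-hand side it sits on C8 as a ring carbon bonded to O3 and C4: on an atom whose bonds change, next to O3 and C4, and further off from C1 and N6.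

The structures of reactants and products were optimised once, at B3LYP-D3(BJ)/def2-SVP, and both levels use them; two reaction energies within 1.0 kcal/mol of each other are too close to call; otherwise the more negative one is named as the lower; what is compared throughout is the electronic reaction energy in the gas phase; both reaction energies are defined alike: the difference between the separate, relaxed molecules of the two sides, with the left-hand side subtracted. Taken at B3LYP-D3(BJ)/def2-SVP, the reaction energy is -90.7 kcal/mol in the ethoxy member's case and -84.1 kcal/mol in the trifluoromethyl member's: a difference of 6.6 kcal/mol, and the ethoxy member lies lower. The ethoxy member's reaction energy at ωB97M-V/def2-TZVP amounts to -94.7 kcal/mol, the trifluoromethyl member's to -87.3 kcal/mol; the two differ by 7.4 kcal/mol, with the ethoxy member the lower. The trifluoromethyl member's reaction energy less the ethoxy member's equals the energy of an exchange on paper, in which the trifluoromethyl member's reaction runs forwards and the ethoxy member's backwards. As the level changes, the ethoxy member's reaction energy shifts by -4.0 kcal/mol, the trifluoromethyl member's by -3.2 kcal/mol: the difference goes from +6.6 kcal/mol to +7.4 kcal/mol, a change of 0.8 kcal/mol. For 245 counted pairs from 172 reactions of the class, the median sizes are 3.2 kcal/mol for the shift of a reaction energy and 0.5 kcal/mol for the change of a difference; in eight pairs out of ten the change stays at 1.1 kcal/mol or less; 156 pairs can be ranked at B3LYP-D3(BJ)/def2-SVP, and at ωB97M-V/def2-TZVP the ranking is unchanged in 135, reversed in none and lost, as too close, in 21; this pair was itself counted for the class. Given a further pair from this class, carry the difference at B3LYP-D3(BJ)/def2-SVP over unchanged; eight times out of ten the difference at ωB97M-V/def2-TZVP lies within 1.1 kcal/mol of that; the ranking is kept in 135 of 156 ranked pairs; a difference changes by 0.5 kcal/mol in the median, a reaction energy on its own shifts by 3.2 kcal/mol: at least twice as much; the 1.1 kcal/mol reflects how the differences scatter, not how accurate either level is. This pair's own difference changes by 0.8 kcal/mol between the two settings, within the rule's 1.1 kcal/mol; the ethoxy member stays the lower member, at B3LYP-D3(BJ)/def2-SVP and at ωB97M-V/def2-TZVP.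

How often such an estimate holds was counted on some computed cases of the class; for further cases it may hold less often.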